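The reactant `CC(C)C/[CH:9]=[CH:6]/[O:1][CH2:4]/[CH:2]=[CH:5]\C` is an ether in which O1 joins two unsaturated arms. On one side O1 is bonded to C6, which is doubly bonded to C9, and C9 carries an isobutyl group. On the other side O1 is bonded to the methylene carbon C4, followed by the double bond between C2 and C5, and C5 carries a methyl group. The product `CC(C)C[C@@H:9]([C@@H:5](C)[CH:2]=[CH2:4])[CH:6]=[O:1]` is an aldehyde with a vinyl group. Reading one structure against the other, C9-C5 forms and O1-C4 breaks. C6-O1 rises to a double bond, as does C4-C2, while C9-C6 drops to a single bond and so does C2-C5. The reacting atoms form a ring of six atoms at the transition state, in a chair shape.

The forecaster reasoned that the new bond would join two carbons that each carry an alkyl group, and it expected this to push the barrier up relative to the unsubstituted parent. It thought that the cis double bond would place the methyl group on C5 pseudoaxial at a further cost, while the isobutyl group was expected to matter less. The forecaster judged that no donor group on C6 or C2 would help, so the barrier should lie close to the generic value for this rearrangement, nudged upward. For the reaction energy the forecaster argued that trading an alkene and an ether bond for a carbonyl and a carbon-carbon single bond should release energy. It expected the change from two disubstituted alkenes to one terminal alkene to take some of this back, and relief of the cis alkene was expected to return a small part.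

For the energies that come next, the level is ωB97M-V/def2-TZVP//B3LYP-D3(BJ)/def2-SVP in the gas phase and the energies are given in electronic energy, unless something else is named; a barrier is counted from the reactant at its lowest located minimum. The saddle point stands at a barrier in electronic energy above the reactant at its lowest located minimum at ωB97M-V/def2-TZVP//B3LYP-D3(BJ)/def2-SVP in the gas phase that comes to 31.9 kcal/mol. On the height of this climb: the blind forecast of 30.0 kcal/mol for the barrier in electronic energy above the reactant at its lowest located minimum at ωB97M-V/def2-TZVP//B3LYP-D3(BJ)/def2-SVP in the gas phase came out 1.9 kcal/mol too low, which counts as a hit. The blind forecast of -17.0 kcal/mol for the reaction energy in electronic energy between the separate, relaxed molecules of the two sides at ωB97M-V/def2-TZVP//B3LYP-D3(BJ)/def2-SVP in the gas phase came out 0.2 kcal/mol too low, which counts as a hit.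

The same saddle point carries other numbers once the kind of energy changes. With vibrations in their ground state included, going from electronic energy to electronic energy with zero-point energy at B3LYP-D3(BJ)/def2-SVP in the gas phase lowers the barrier, counted from the reactant at its lowest located minimum, by 1.3 kcal/mol. The enthalpy of activation is the difference in heat content between saddle point and reactant, that is, the electronic energy with zero-point and thermal terms added. For this kind, going from electronic energy to enthalpy at B3LYP-D3(BJ)/def2-SVP in the gas phase lowers the barrier, counted from the reactant at its lowest located minimum, by 1.8 kcal/mol. The next kind of energy yields a barrier in free energy (harmonic, 1 atm) above the reactant at its lowest located minimum at ωB97M-V/def2-TZVP//B3LYP-D3(BJ)/def2-SVP in the gas phase that comes to 32.2 kcal/mol. Treating the low modes after Grimme leads to a barrier in free energy (low modes after Grimme, 1 atm) above the reactant at its lowest located minimum at ωB97M-V/def2-TZVP//B3LYP-D3(BJ)/def2-SVP in the gas phase that comes to 31.6 kcal/mol. The other standard state leaves a barrier in free energy (harmonic, 1 M) above the reactant at its lowest located minimum at ωB97M-V/def2-TZVP//B3LYP-D3(BJ)/def2-SVP in the gas phase that comes to 32.2 kcal/mol.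

The starting point of the count is the remaining choice, and following the path back from the saddle point ends in a minimum of its own, from which the calculation has a barrier in electronic energy above the minimum at the reactant end of the path at ωB97M-V/def2-TZVP//B3LYP-D3(BJ)/def2-SVP in the gas phase that comes to 30.5 kcal/mol.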